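The question is which bonds change in the step `CC(=O)c1ccc([C:4]#[N+:1][N-:9]/[CH:5]=[C:8](/C)[CH3:7])cc1>>CC(=O)c1ccc(/[CH:4]=[N:1]/[N:9]=[CH:5]\[C:8](C)=[CH2:7])cc1`, where its transition state lies and how high its barrier is.

C4 carries a phenyl ring with an acetyl group in the para position and is drawn triple-bonded to N1, which bears a positive formal charge. N9, with a negative formal charge, stands next to N1 and carries the vinyl carbon C5. C5 is double-bonded to C8, and C8 holds two methyl groups, one of which is C7, the carbon that bears H7. As drawn, from left to right, this step is a [1,6] shift of hydrogen from a methyl group, cis to the dipole on the far carbon of the vinyl group, to the nitrile carbon of an N-vinyl nitrile imine, giving an azine. This shift is one of two rival steps of this nitrile imine, and this calculation does not show it to beat the other, ring closure to a 4H-pyrazole.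

As drawn, H7 leaves C7 and arrives on C4: H7-C4 forms and H7-C7 breaks. The drawing also moves the multiple bonds: C7-C8 rises to a double bond, C5-N9 rises to a double bond and C8-C5 drops to a single bond, while N1-C4 is drawn triple on the left and double on the right.

How long are the two bonds to H7 at the transition state? H7-C7 at the transition state, 1.34 Å, is shorter than H7-C4, 1.38 Å. The two reference lengths are H7-C7 at 1.11 Å at the reactant end of the path and H7-C4 at 1.10 Å at the product end of the path.

The bond orders are of Wiberg's kind, in the IAO basis and the charges are IAO charges, at B3LYP-D3(BJ)/def2-SVP. How far has each bond to H7 come by that measure? The saddle point has a bond order of 0.43 for H7-C4 at the transition state and a bond order of 0.50 for H7-C7. H7-C4 stands at 46% of its change in bond order, and H7-C7 stands at 48% of its change in bond order. H7-C7 and H7-C4 are about equally far along at the transition state.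

And the bonds of the chain between C7 and C4? This same structure shows a bond order of 1.27 for C7-C8 at the transition state and a bond order of 1.31 for C5-N9. Beside them stand a bond order of 1.49 for C8-C5 and a bond order of 1.88 for N1-C4.

Where between reactant and product does the saddle point lie? The saddle point is central, and the two forming and breaking bonds have made 47% of their change in bond order on average at the transition state. The path has a single stage.

Does H7 carry charge with it on the way across? The calculation pairs H7 with a charge of 0.13 e at the reactant end of the path with H7 with a charge of 0.12 e at the transition state. The atom it leaves has C7 with a charge of -0.39 e at the reactant end of the path and C7 with a charge of -0.35 e at the transition state. The atom it reaches has C4 with a charge of 0.04 e at the reactant end of the path and C4 with a charge of -0.01 e at the transition state.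

How high is the climb to this saddle point, and where does the step end? What follows is electronic energy at ωB97M-V/def2-TZVP on geometries from B3LYP-D3(BJ)/def2-SVP in the gas phase, with each barrier counted from the reactant at its lowest located minimum, wherever nothing else is named. The climb comes out as a barrier of 26.0 kcal/mol in electronic energy above the reactant at its lowest located minimum at ωB97M-V/def2-TZVP//B3LYP-D3(BJ)/def2-SVP in the gas phase. The step closes with a reaction energy that comes to -26.4 kcal/mol in electronic energy between the reactant and the product, each at its lowest located minimum at ωB97M-V/def2-TZVP//B3LYP-D3(BJ)/def2-SVP in the gas phase.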